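`C[Se@@:4](=[O:9])[CH2:3][CH2:1]C(F)(F)C(F)(F)F`

Which bonds have to be made and broken among H1, O9, Se4, C3 and C1 in `C[Se@@:4](=[O:9])[CH2:3][CH2:1]C(F)(F)C(F)(F)F>>C[Se:4][OH:9].FC(F)(F)C(F)(F)[CH:1]=[CH2:3]`?

The step drawn here, read from left to right, is a selenoxide syn elimination. One bond forms, H1-O9, and two bonds break, H1-C1 and C3-Se4.

What does the reactant carry at these atoms? It is a neutral molecule with no formal charges as drawn. Se4 bears a methyl group, the doubly bonded oxygen O9 and the methylene carbon C3, and its configuration is specified in the drawing. C3 is joined to C1, another methylene carbon. C1 bears two hydrogens, one of them H1, and a pentafluoroethyl group. The chain on Se4 thus has four carbons, with the five fluorines on the two carbons beyond C1.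

Which groups stand apart from the change? The methyl group stays on Se4, and the pentafluoroethyl group stays on C1. The other hydrogen on C1 and both hydrogens on C3 also stay where they are.

What becomes of the two bonds that survive between reacting atoms? Se4-O9 drops to a single bond. C1-C3 rises to a double bond.

How are the reacting atoms linked at the saddle point? There H1, O9, Se4, C3 and C1 form a ring of five atoms.

What stands on the right? Two separate molecules stand there. In `C[Se:4][OH:9]`, Se4 bears the methyl group and a hydroxyl group made up of O9 and the former H1. In `[CH2:3]=[CH:1]C(F)(F)C(F)(F)F`, C1 and C3 are the alkene carbons: C3 is a terminal methylene, and C1 bears one hydrogen and the pentafluoroethyl group.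

Barriers from the reactant at its lowest located minimum, in electronic energy, in the gas phase, on geometries optimised at B3LYP-D3(BJ)/def2-SVP. The barrier of this step: 17.4 kcal/mol at B3LYP-D3(BJ)/def2-SVP; 24.3 kcal/mol at ωB97M-V/def2-TZVP; the move, +6.9 kcal/mol. Over 35 steps of the class, computed alike, that change has a median of +7.7 kcal/mol; its middle eight tenths run from +6.2 kcal/mol to +8.5 kcal/mol: this step lies inside that span. In eight of ten or more of these steps the class's median, added to the barrier at B3LYP-D3(BJ)/def2-SVP, gave the barrier at ωB97M-V/def2-TZVP to within 1.5 kcal/mol: on a next step of the class computed alike allow for that much. For this step the sum is 25.1 kcal/mol and the barrier at ωB97M-V/def2-TZVP 24.3 kcal/mol: 0.8 kcal/mol apart, within the allowance; with nothing added the two barriers lie 6.9 kcal/mol apart; this step is itself among the 35 steps counted.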